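In `C[C:7](c1ccc([N+](=O)[O-])cc1)=[CH2:4].FC(F)(F)[C:3](=[O:2])[O:5][OH:10]>>C[C@:7]1(c2ccc([N+](=O)[O-])cc2)[CH2:4][O:10]1.FC(F)(F)[C:3]([OH:2])=[O:5]`, C7 of the alkene `[CH2:4]=[C:7](C)c1ccc([N+](=O)[O-])cc1` carries a methyl group and a phenyl ring with a nitro group para to C7, and its double-bond partner C4 is a methylene end. The peracid `[O:2]=[C:3]([O:5][OH:10])C(F)(F)F` has a trifluoromethyl group on its carbonyl carbon C3; C3 is double-bonded to O2 and single-bonded to O5, and O5 is joined to O10, which bears the hydrogen H10. The step drawn here, read from left to right, is an epoxidation of an alkene by a peracid (the Prilezhaev reaction).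

Two molecules stand on the product side. One, `C[C@:7]1(c2ccc([N+](=O)[O-])cc2)[CH2:4][O:10]1`, is an epoxide with a three-membered ring. Its ring atoms are C7, C4 and O10. The other, `[O:5]=[C:3]([OH:2])C(F)(F)F`, is trifluoroacetic acid, with the former H10 now on O2. Three bonds are new: C4-O10, C7-O10 and H10-O2. Two bonds break: O10-O5 and O10-H10. O10 passes from O5 to the two alkene carbons, and H10 passes from O10 to O2. C4-C7 drops to a single bond. Within the acid, O5-C3 rises to a double bond and C3-O2 drops to a single bond. O5 is therefore the carbonyl oxygen of the acid, and O2 is its hydroxyl oxygen. In the epoxide, C7 bears four different substituents: the methyl group, the nitrophenyl ring, C4 and O10. It is drawn as a stereocentre with one configuration, and C4 bears two hydrogens.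

A reaction energy is the difference between the separate, relaxed molecules of the two sides; both levels are run on one set of geometries, from B3LYP-D3(BJ)/def2-SVP; electronic energies in the gas phase are used throughout. From B3LYP-D3(BJ)/def2-SVP to B3LYP-D3(BJ)/def2-TZVP this step's reaction energy goes from -51.7 kcal/mol to -48.5 kcal/mol: the reaction energy shifts by +3.2 kcal/mol. Within the class, over 503 counted steps, the shift has its median at +2.8 kcal/mol; +2.3 kcal/mol to +3.4 kcal/mol holds eight of ten; among those counted, this step lies inside that span. For a further step in this class, its reaction energy at B3LYP-D3(BJ)/def2-SVP plus 2.8 kcal/mol stands for the one at B3LYP-D3(BJ)/def2-TZVP; 0.6 kcal/mol is the margin (how far that span reaches from its median); the margin tells how well the one level can stand in for the other in this class, not how accurate either is. For this step the rule yields -51.7 kcal/mol plus 2.8 kcal/mol, that is -48.9 kcal/mol; the value computed at B3LYP-D3(BJ)/def2-TZVP is -48.5 kcal/mol; the two values lie 0.4 kcal/mol apart, inside the margin.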